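Question: in the reaction `C[C:5]1=[CH:7][C:3](=O)[C@@:2]1(C)CC#N>>C/[C:5]([CH:7]=[C:3]=O)=[C:2](\C)CC#N`, which bonds change and how high is the barrier?

C2 carries a methyl group and a cyanomethyl group, and its other two bonds go to C3 and C5, so C2 is a quaternary carbon and the one stereocentre of the reactant. C3 is a carbonyl carbon, with its oxygen outside the ring. C5 carries the other methyl group and is joined by a double bond to C7, and C7 bears a single hydrogen and is bonded to C3. The cyano group stands one methylene away from C2 and is joined directly to none of the ring carbons. The atoms C2, C3, C7 and C5 close a four-membered ring, so the reactant is a cyclobutenone.

The product has no ring. Its drawn skeleton is an open chain: C3 has double bonds to its oxygen and to C7, a ketene end; C7 is bonded to C5, and C5 has a double bond to C2. C2 keeps its methyl group and its cyanomethyl group, and C5 keeps its methyl group, so every substituent stays on the atom that held it in the reactant.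

Comparing the two drawings atom by atom answers the first part. C3-C2 breaks. C3-C7 rises to a double bond. C5-C2 rises to a double bond. C7-C5 drops to a single bond. No bond forms between atoms that were unbonded in the reactant. Drawn with arrows, the electrons of C3-C2 pass into C5-C2, and the second electron pair of C7-C5 passes into C3-C7. All four changes belong to the same step. The product has no stereocentre at C2, and it is drawn as one isomer about the double bond between C2 and C5.

The height of this step is the second part of the question.

No structure was relaxed in a solvent: each number there rests on single points at the gas-phase geometries and is set against the gas phase; energies are electronic, at B3LYP-D3(BJ)/def2-SVP, the barrier counted from the minimum at the reactant end of the path; 0.5 kcal/mol or less counts as about the same.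

The calculation finds a barrier of 29.1 kcal/mol in the gas phase for this ring opening.

With the conductor-like model, acetonitrile raises the barrier by 2.2 kcal/mol; toluene raises it by 1.2 kcal/mol.

With SMD, acetonitrile raises the barrier by 2.2 kcal/mol; toluene raises it by 1.1 kcal/mol.

For each solvent the two continuum models, the conductor-like one and SMD, give barriers within 0.5 kcal/mol of each other.

The carbon-oxygen bond at C3 is drawn double on both sides of the reaction.

By charge is meant the IAO charge.

The labelled atoms are C2, C3, C5 and C7, the ring carbons of the reactant as drawn: C3-C2 breaks, C3-C7 rises to a double bond, C5-C2 rises to a double bond and C7-C5 drops to a single bond.

The labelled atoms bear 0.15 e more charge, whatever its sign, at the transition state than at the reactant end of the path.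

Take 100 steps computed alike whose labelled atoms bear over 0.10 e more charge, signs aside, at the transition state: acetonitrile in the conductor-like model lowers the barrier in 64 of them, leaves it about the same in 21 and raises it in 15; this step is among the 15 with the higher barrier; in SMD acetonitrile raises this step's barrier.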